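`[H]/[N:5]=[C:1](O)\[CH:2]=[CH:4]\C`

Bonds to make and to unmake, all among C1, C2, C4 and N5, in this step: `[H]/[N:5]=[C:1](O)\[CH:2]=[CH:4]\C>>C[CH:4]1[NH:5][C:1](O)=[CH:2]1`. A class means here the same pattern of bonds that form, break or change their order, between the same elements; its members are steps of two public data sets, computed anew.

Start with the reactant, a single neutral molecule built on an open chain of four carbons: C1, C2, C4 and the carbon of a methyl group. C1 carries a hydroxyl group and a double bond to N5, and N5 carries one hydrogen. That end of the chain is the imidic acid form of an amide. C2 carries one hydrogen and has a single bond to C1 and a double bond to C4. C4 carries one hydrogen and the methyl group. The double bonds C1-N5 and C2-C4 therefore stand on either side of the single bond C1-C2, and N5 and C4 are the two ends of that stretch of four atoms.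

One bond forms: C4-N5, between the nitrogen and the carbon with the methyl group. Nothing is drawn as breaking outright. C2-C4 drops to a single bond, C1-N5 drops to a single bond, and C1-C2 rises to a double bond. No hydrogen changes atoms, and no formal charge appears on either side. At the saddle point the reacting atoms form a ring of four atoms.

The product is again one neutral molecule, now with a four-membered ring of N5, C1, C2 and C4 and a carbon-carbon double bond inside that ring. C4 is a saturated ring carbon bearing its hydrogen and the methyl group, N5 is an amine nitrogen bearing its hydrogen, and C1 bears the hydroxyl group on the ring double bond.

Geometries from B3LYP-D3(BJ)/def2-SVP; on them electronic energies in the gas phase, barriers from the minimum at the reactant end of the path. From M06-2X/def2-TZVP to ωB97M-V/def2-TZVP this step's barrier goes from 59.7 kcal/mol to 58.2 kcal/mol: by -1.5 kcal/mol. In its class, 261 steps computed alike, the same change comes to -1.6 kcal/mol in the median and to between -2.2 kcal/mol and -1.2 kcal/mol in eight of ten: this step lies inside that span. What to allow for on a next step of this class computed alike: 0.6 kcal/mol around the barrier at M06-2X/def2-TZVP with the class's median added, as in eight of ten or more of these steps. For this step the sum is 58.1 kcal/mol and the barrier at ωB97M-V/def2-TZVP 58.2 kcal/mol: 0.1 kcal/mol apart, within the allowance; taken as it is, the barrier at M06-2X/def2-TZVP misses that at ωB97M-V/def2-TZVP by 1.5 kcal/mol; this step is itself among the 261 steps counted.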